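`C[N-:6][N+:8]#[C:1]c1ccccc1.COC[C:9]#[N:7]`

Right, let us take this case from its bonds: C1-N7 forms and N6-C9 forms, in the step `C[N-:6][N+:8]#[C:1]c1ccccc1.COC[C:9]#[N:7]>>COC[c:9]1[n:6](C)[n:8][c:1](-c2ccccc2)[n:7]1`. What has to break? As drawn, nothing breaks outright: C1-N8 and N7-C9 are triple bonds on the left and ring bonds on the right. Now look at the atoms on the left. N6 carries a methyl group and the negative charge, N8 carries the positive charge, and C1 carries the phenyl group. In the partner, C9 carries the methoxymethyl group and is joined to N7 in the cyano group. The product on the right is a five-membered ring. The step drawn here, read from left to right, is a 1,3-dipolar cycloaddition of a nitrile imine to a cyano group.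

Where do the energies come from? The saddle point and the minima on both sides were optimised at B3LYP-D3(BJ)/def2-SVP in gas phase, and every other level you meet today is a single point on those geometries. So you have two questions to keep in mind. How high is the barrier at the geometry's own level, and how far does the number differ from level to level?

Before any number, a convention: unless the sentence names something else, read every energy as electronic energy at B3LYP-D3(BJ)/def2-SVP in the gas phase and every barrier as measured from the complex of the two partners. At the geometry's own level, the calculation gives a 9.4 kcal/mol barrier in electronic energy above the complex of the two partners at B3LYP-D3(BJ)/def2-SVP in the gas phase. For the two ends of the path, it gives a -75.5 kcal/mol reaction energy in electronic energy between the minima at the two ends of the path at B3LYP-D3(BJ)/def2-SVP in the gas phase.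

Now take one basis set after another. What happens at B3LYP-D3(BJ)/6-31G(d)? These single points give an 8.1 kcal/mol barrier in electronic energy above the complex of the two partners at B3LYP-D3(BJ)/6-31G(d)//B3LYP-D3(BJ)/def2-SVP in the gas phase. The two ends of the path stand at a -74.8 kcal/mol reaction energy in electronic energy between the minima at the two ends of the path at B3LYP-D3(BJ)/6-31G(d)//B3LYP-D3(BJ)/def2-SVP in the gas phase. Set against the geometry's own level, in electronic energy in the gas phase, the change from B3LYP-D3(BJ)/def2-SVP to B3LYP-D3(BJ)/6-31G(d)//B3LYP-D3(BJ)/def2-SVP lowers the barrier, counted from the complex of the two partners, by 1.3 kcal/mol.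

Next, one functional after another. You keep the basis set of the geometry's own level and go to ωB97X-D/def2-SVP. Here the calculation has an 11.4 kcal/mol barrier in electronic energy above the complex of the two partners at ωB97X-D/def2-SVP//B3LYP-D3(BJ)/def2-SVP in the gas phase. For the ends of the path, this level has a -86.3 kcal/mol reaction energy in electronic energy between the minima at the two ends of the path at ωB97X-D/def2-SVP//B3LYP-D3(BJ)/def2-SVP in the gas phase. And the shift? In electronic energy in the gas phase, the change from B3LYP-D3(BJ)/def2-SVP to ωB97X-D/def2-SVP//B3LYP-D3(BJ)/def2-SVP raises the barrier, counted from the complex of the two partners, by 2.0 kcal/mol.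

One level remains, M06-2X/6-311+G(d,p), with another functional and another basis set in one move. What do you get there? The single points yield a 12.7 kcal/mol barrier in electronic energy above the complex of the two partners at M06-2X/6-311+G(d,p)//B3LYP-D3(BJ)/def2-SVP in the gas phase. Between the ends of the path they yield a -77.1 kcal/mol reaction energy in electronic energy between the minima at the two ends of the path at M06-2X/6-311+G(d,p)//B3LYP-D3(BJ)/def2-SVP in the gas phase. Last, the shift for this level: in electronic energy in the gas phase, the change from B3LYP-D3(BJ)/def2-SVP to M06-2X/6-311+G(d,p)//B3LYP-D3(BJ)/def2-SVP raises the barrier, counted from the complex of the two partners, by 3.3 kcal/mol.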